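`CC(=O)[CH:4]=[N+:2]=[N-:9].CS(=O)(=O)[C:3](C)=[CH2:6]`

An acetyl group sits on C4 of the diazo compound `CC(=O)[CH:4]=[N+:2]=[N-:9]`, and C4 carries one hydrogen besides; its remaining neighbour is N2, the central nitrogen of the diazo unit, which ends in N9. In the alkene `[CH2:6]=[C:3](C)S(C)(=O)=O` the substituted end, C3, bears a methylsulfonyl group and a methyl group, and the other end, C6, is a methylene end with two hydrogens. The reacting carbon of each partner therefore has a carbonyl carbon or a sulfur atom as a direct neighbour. As drawn, the step reads `CC(=O)[CH:4]=[N+:2]=[N-:9].CS(=O)(=O)[C:3](C)=[CH2:6]>>CC(=O)[C@H:4]1[N:2]=[N:9][CH2:6][C@:3]1(C)S(C)(=O)=O`.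

As drawn, from left to right, this step is a 1,3-dipolar cycloaddition of a diazo compound to an alkene.

The diazo compound is drawn with a formal positive charge on N2 and a formal negative charge on N9, and with double bonds at C4-N2 and N2-N9. The alkene has its double bond between C3 and C6. Two bonds form: the new bond C4-C3 joins the carbon bearing the acetyl group to the carbon bearing the methylsulfonyl group, and the new bond N9-C6 joins the terminal nitrogen to the methylene end. C4-N2 drops to a single bond, and C3-C6 drops to a single bond. N2-N9 is drawn double on both sides of the arrow. No bond of the acetyl group or the methylsulfonyl group changes as drawn. The product is a neutral ring of five atoms, with C4 now a ring carbon bearing the acetyl group and one hydrogen, and C3 a quaternary ring carbon bearing the methylsulfonyl and methyl groups; both are drawn as stereocentres.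

On geometries from B3LYP-D3(BJ)/def2-SVP throughout: electronic energies in the gas phase, with barriers from the separated molecules. Between B3LYP/def2-SVP and B3LYP-D3(BJ)/def2-SVP this step's barrier moves by -11.5 kcal/mol: from 18.2 kcal/mol to 6.7 kcal/mol. Over 633 steps of the class, computed alike, that change has a median of -8.4 kcal/mol; its middle eight tenths run from -10.2 kcal/mol to -6.8 kcal/mol: this step lies under the lower end of that span. Add the class's median to a barrier at B3LYP/def2-SVP: in eight of ten or more of these steps the sum lay within 1.8 kcal/mol of the barrier at B3LYP-D3(BJ)/def2-SVP; on a next step of the class allow for as much. For this step the sum did not come within the allowance: 9.8 kcal/mol, 3.1 kcal/mol from its barrier at B3LYP-D3(BJ)/def2-SVP.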